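What can be read off the drawings before any number is asked for? The reaction is `[N-:6]=[N+:3]=[N-:1].C1CC[CH:4]([Br:7])CC1>>C1CC[CH:4]([N:6]=[N+:3]=[N-:1])CC1.[Br-:7]`. To fix names, partner A is `[N-:6]=[N+:3]=[N-:1]`, which bears N1, N3 and N6, and partner B is `[Br:7][CH:4]1CCCCC1`, which bears C4 and Br7. C4 is a ring carbon of a six-membered carbocycle; it carries one hydrogen, the bromine Br7 and two ring methylene neighbours. N6 is an end nitrogen of a chain of three nitrogens, drawn with a negative formal charge. N6-C4 forms and C4-Br7 breaks, and bromide leaves with the negative charge.

What would one expect from this alone? The forecaster reasoned that N6 attacks C4 while Br7 departs in the same event. It thought the nucleophile good, with its charge spread over three nitrogens, and it thought bromide a good leaving group. The forecaster argued that a ring carbon with two carbon neighbours should cost more than a simpler carbon, and that spreading the charge of a well stabilised anion should add to the barrier. For the geometry, the forecaster pictured both bonds stretched beyond their normal lengths, with the new bond still long. It reasoned that the leaving bond should loosen while the new bond is only partly made, so the breaking bond should be somewhat further along.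

How long are the two bonds at the saddle point? The optimised structure has 2.54 Å for N6-C4 and 2.65 Å for C4-Br7 at the transition state. For reference, the ends of the path show C4-Br7 at 2.02 Å at the reactant end of the path and N6-C4 at 1.50 Å at the product end of the path. On the nitrogen side, the blind forecast of 2.15 Å for N6-C4 at the transition state is 0.39 Å shorter than the calculated value. The forecast of 2.48 Å for C4-Br7 is 0.17 Å shorter than the calculated value.

Lengths of unlike bonds are hard to set against each other, so what else must be known? A common measure is needed: by bond order is meant the Wiberg bond order in the IAO basis, by charge the IAO charge, at B3LYP-D3(BJ)/ma-def2-SVP (with p functions on hydrogen). On that measure N6-C4 stands at 16% of its change in bond order at the transition state, and C4-Br7 stands at 57% of its change in bond order. As for the sequence, along the path C4-Br7 changes before N6-C4. The blind forecast that C4-Br7 would be further along than N6-C4 at the transition state holds: C4-Br7 is further along than N6-C4 at the transition state.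

Where has the charge gone by then? The leaving atom carries -0.19 e on Br7 at the reactant end of the path and -0.70 e on Br7 at the transition state. Between the molecules, partner A has given up 0.17 e of charge at the transition state.

Where between the two ends does the saddle point lie? This is an early transition state, and the path runs in one stage.

How high is it, and counted from what? The convention comes before the value: energies are given in free energy (harmonic, 1 atm) at ωB97M-V/def2-TZVP//B3LYP-D3(BJ)/ma-def2-SVP (with p functions on hydrogen) in a conductor-like polarizable continuum model of acetonitrile, unless something else is named, and a barrier is counted from the separated molecules; the geometries were optimised in that medium too. The calculation finds a barrier in free energy (harmonic, 1 atm) above the separated molecules at ωB97M-V/def2-TZVP//B3LYP-D3(BJ)/ma-def2-SVP (with p functions on hydrogen) in a conductor-like polarizable continuum model of acetonitrile that comes to 27.1 kcal/mol. The step ends with a -19.0 kcal/mol reaction energy in free energy (harmonic, 1 atm) between the separate, relaxed molecules of the two sides at ωB97M-V/def2-TZVP//B3LYP-D3(BJ)/ma-def2-SVP (with p functions on hydrogen) in a conductor-like polarizable continuum model of acetonitrile. On the height, the blind forecast of 22.0 kcal/mol for the barrier in free energy (harmonic, 1 atm) above the separated molecules at ωB97M-V/def2-TZVP//B3LYP-D3(BJ)/ma-def2-SVP (with p functions on hydrogen) in a conductor-like polarizable continuum model of acetonitrile lies 5.1 kcal/mol under the calculated value.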